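`O=[N+]([O-])c1cccc([CH2:7]/[CH:6]=[CH:8]\[CH:11]=[CH:5]/[CH:4]=[CH2:3])c1>>O=[N+]([O-])c1cccc(/[CH:7]=[CH:6]/[CH:8]=[CH:11]\[CH:5]=[CH:4]/[CH3:3])c1`

`NC(=O)[CH2:7]/[CH:6]=[CH:8]\[CH:11]=[CH:5]/[CH:4]=[CH2:3]>>NC(=O)/[CH:7]=[CH:6]/[CH:8]=[CH:11]\[CH:5]=[CH:4]/[CH3:3]`

One class holds both reactions shown: taken from left to right as drawn, either one is a [1,7]-sigmatropic hydrogen shift.

Same in the 3-nitrophenyl member and the carbamoyl member: an open chain of seven carbons, running C7, C6, C8, C11, C5, C4, C3, and the same bond changes along it. On the left-hand side of each reaction, C7 is a saturated carbon carrying H7, and C3 is a methylene end of the chain. On the right-hand side, C3 is a methyl end holding the former H7, and C7 is a doubly bonded carbon at the other end of the chain. H7-C3 forms and H7-C7 breaks. C7-C6, C8-C11 and C5-C4 each rise to a double bond. C6-C8, C11-C5 and C4-C3 each drop to a single bond.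

The one changed group is the group on C7. In the 3-nitrophenyl member it is a 3-nitrophenyl group, bonded through a ring carbon; in the carbamoyl member it is a carbamoyl group, bonded through its carbonyl carbon. On both sides it sits directly on C7, an atom whose bonds change: on the left, on the carbon that holds H7; on the right, on one end of the double bond C7-C6. The nitro group stands further off, on the ring, two ring bonds from the carbon attached to C7.

For both members the reaction energy is taken between the reactant and the product, each at its lowest located minimum, right-hand side less left-hand side; reactants and products keep their gas-phase structures, and the solvent model is applied to these in a single-point calculation; which member has the lower, that is the more negative, reaction energy is said only for differences above 1.0 kcal/mol; only the medium changes; the reaction energies stay electronic and at B3LYP-D3(BJ)/def2-SVP.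

Taken in the gas phase, the reaction energy is -7.8 kcal/mol in the 3-nitrophenyl member's case and -5.1 kcal/mol in the carbamoyl member's; the two differ by 2.7 kcal/mol, with the 3-nitrophenyl member the lower.

In a conductor-like polarizable continuum model of acetonitrile, -7.7 kcal/mol is computed as the reaction energy of the 3-nitrophenyl member, -6.1 kcal/mol as that of the carbamoyl member: the 3-nitrophenyl member is lower in reaction energy by 1.6 kcal/mol.

On paper, the carbamoyl member's reaction forwards and the 3-nitrophenyl member's backwards add up to an exchange, whose energy is the carbamoyl member's reaction energy less the 3-nitrophenyl member's.

On going from the gas phase to the conductor-like model of acetonitrile the reaction energy of the 3-nitrophenyl member shifts by +0.1 kcal/mol, the one of the carbamoyl member by -1.0 kcal/mol; the difference was +2.7 kcal/mol and becomes +1.6 kcal/mol: a change of 1.1 kcal/mol.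

Within the class (140 counted pairs from 63 reactions), a reaction energy shifts by 0.2 kcal/mol in the median, a difference by 0.2 kcal/mol (sizes only); eight in ten differences change by 0.6 kcal/mol at most; of 90 pairs with a lower member in the gas phase, that member is still the lower in the conductor-like model of acetonitrile in 87, the other one in none, and the call is too close in 3; this pair was itself counted.

For a pair of the class that was not counted, estimate the difference in the conductor-like model of acetonitrile by the one in the gas phase; eight times out of ten the two lie within 0.6 kcal/mol; in 87 of the 90 ranked pairs the lower member stays the same; in this class one reaction energy alone shifts no more than a difference changes: 0.2 kcal/mol against 0.2 kcal/mol in the median; the accuracy of the continuum model is not what these counts test.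

In this pair the difference changes by 1.1 kcal/mol, outside the rule's 0.6 kcal/mol; in the gas phase as in the conductor-like model of acetonitrile, the lower reaction energy belongs to the 3-nitrophenyl member.

How often such an estimate holds was counted on some computed cases of the class; for further cases it may hold less often.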